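What could the forecaster see, and what not? It had the two drawn structures, the list of bonds that change, and the level and medium of the calculation to come. It had no energy and no distance.

The structures are these. The reactant is `C=C(N([OH:4])[CH:9]=[CH2:3])[NH:8]C`, an open chain in which a hydroxyl group sits on a nitrogen that also carries a vinyl group, C9 joined to C3. The product is `C=C1N([O-:4])[C@@H:9]([CH3:3])[N@H+:8]1C`, a ring of four atoms with two nitrogens in it, a formal negative charge on O4 and a formal positive charge on N8. To get from one to the other, N8-C9 forms, C3-H4 forms, O4-H4 breaks, and C9-C3 drops to a single bond.

What did the forecaster make of that? The forecaster pictured a ring closure coupled to the shift of a proton from O4 to C3. It reasoned that the lone pair of the hydroxylamine nitrogen would push electron density onto C3 and make it the end that takes the proton. The forecaster thought that C9 would then become electrophilic enough for N8 to close onto it. It expected a cost from the small ring, from opposite charges that no solvent would stabilise, and from a carbon that should be only weakly basic. The forecaster concluded that the barrier would lie above that of an ordinary intramolecular proton shift, and that the product would lie above the reactant. From the second point it inferred that the transition state would come late. To the forecaster, a late proton transfer should show a stretched bond from oxygen to hydrogen and a bond from carbon to hydrogen still longer than its final value.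

Where does the hydrogen stand at the saddle point? The reference values come in here: the calculation gives an O4-H4 distance of 0.97 Å at the reactant end of the path, and a C3-H4 distance of 1.10 Å at the product end of the path. Between these two ends, the saddle point shows 1.64 Å for N8-C9 and 1.42 Å for C3-H4 and 1.29 Å for O4-H4 at the transition state.

How far has each bond changed? A convention is needed for that: the charges are IAO charges and the bond orders are of Wiberg's kind, in the IAO basis, at B3LYP-D3(BJ)/def2-SVP. For the ring closure, N8-C9 stands at 84% of its change in bond order at the transition state. For the hydrogen, C3-H4 stands at 50% of its change in bond order, and O4-H4 stands at 52% of its change in bond order. As for the sequence, along the path N8-C9 changes before C3-H4. Over all of them, the three forming and breaking bonds have made 62% of their change in bond order on average at the transition state.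

How high does the path go? Again a convention is needed: energies are given in electronic energy at ωB97M-V/def2-TZVP//B3LYP-D3(BJ)/def2-SVP in the gas phase, unless something else is named, and a barrier is counted from the minimum at the reactant end of the path. The calculation gives a reaction energy of 48.2 kcal/mol in electronic energy between the minima at the two ends of the path at ωB97M-V/def2-TZVP//B3LYP-D3(BJ)/def2-SVP in the gas phase. Does the height depend on the functional? The same saddle point gives a barrier in electronic energy above the minimum at the reactant end of the path in the gas phase of 68.3 kcal/mol at B3LYP-D3(BJ)/def2-SVP, 68.3 kcal/mol at M06-2X/def2-TZVP and 66.1 kcal/mol at ωB97M-V/def2-TZVP.

Now the items, one at a time. On C3-H4: the blind forecast of 1.35 Å for C3-H4 at the transition state came out 0.07 Å too short, which counts as a hit. On O4-H4: the forecast of 1.25 Å for O4-H4 came out 0.04 Å too short, which counts as a hit. On the place of the saddle point along the path: the blind forecast that the transition state would be late holds: the transition state is late. On the height: the blind forecast of 38.0 kcal/mol for the barrier in electronic energy above the minimum at the reactant end of the path at ωB97M-V/def2-TZVP//B3LYP-D3(BJ)/def2-SVP in the gas phase came out 28.1 kcal/mol too low.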